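`Cl/[CH:8]=[CH:6]/[CH:7]=[CH2:1].C[C:2](C)=[CH:3]C=O`

The ring in which the bonds change holds six atoms: C1, C7, C6 and C8 of the diene, and C2 and C3 of the partner that carries the formyl group. In the chloro member the whole reaction reads `Cl/[CH:8]=[CH:6]/[CH:7]=[CH2:1].C[C:2](C)=[CH:3]C=O>>C[C:2]1(C)[C@@H:8](Cl)[CH:6]=[CH:7][CH2:1][C@@H:3]1C=O`. C1-C3 forms at one end of the diene, and C8-C2 forms at the other.

What is changed? The nitro member starts from the diene `[CH2:1]=[CH:7]/[CH:6]=[CH:8]/[N+](=O)[O-]`, with a nitro group on C8 in the place of the chlorine of `[CH2:1]=[CH:7]/[CH:6]=[CH:8]/Cl`. The partner `CC(C)=CC=O` stays as it was. C8 is itself an atom that gains a bond. Two questions are open. What does the exchange do to the barrier? And what does it do to each of the two new bonds at the transition state?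

The barrier comes up for an answer now. Here unless something else is named, barriers are counted from the separated molecules and given in electronic energy, in the gas phase, at ωB97M-V/def2-TZVP//B3LYP-D3(BJ)/def2-SVP. In the calculation, from the chloro member to the nitro member the barrier in electronic energy above the separated molecules at ωB97M-V/def2-TZVP//B3LYP-D3(BJ)/def2-SVP in the gas phase goes down by 1.5 kcal/mol, from 21.5 kcal/mol to 20.0 kcal/mol.

How do the two transition states look at the atom that carries the group? The new bond at C8 is C8-C2, and it is the one to measure next. C8-C2 at the transition state of the nitro member, 2.34 Å, is longer than that bond at the transition state of the chloro member, 2.24 Å.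

What of C1-C3, at the opposite end of the diene? C1-C3 at the transition state of the chloro member, 2.26 Å, is longer than that bond at the transition state of the nitro member, 2.18 Å.

How do the two lengths stand within each member? C1-C3 at the transition state of the chloro member, 2.26 Å, and C8-C2, 2.24 Å, are about the same. C8-C2 at the transition state of the nitro member, 2.34 Å, is longer than C1-C3, 2.18 Å.

Lengths are one measure, and bond order is another. Here the bond orders are of Wiberg's kind, in the IAO basis, at B3LYP-D3(BJ)/def2-SVP. How far has each new bond come? C8-C2 stands at 37% of its change in bond order at the transition state of the chloro member. C8-C2 stands at 32% of its change in bond order at the transition state of the nitro member. For the bond at the opposite end, the share of its change in bond order that C1-C3 has made at the transition state of the chloro member, 35%, and that at the transition state of the nitro member, 39%, are about the same. Within the chloro member, C8-C2 and C1-C3 are about equally far along at the transition state of the chloro member. On the path as a whole, the transition state is early in both members.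

Where does the step end? In the drawn products C7-C6 rises to a double bond, while C1-C7, C6-C8 and C3-C2 each drop to a single bond. For the finished ring, the reaction energy in electronic energy between the separate, relaxed molecules of the two sides at ωB97M-V/def2-TZVP//B3LYP-D3(BJ)/def2-SVP in the gas phase for the chloro member, -43.6 kcal/mol, and that for the nitro member, -43.5 kcal/mol, are about the same.

For the geometries themselves, the barrier in electronic energy above the separated molecules at B3LYP-D3(BJ)/def2-SVP in the gas phase for the nitro member, 13.1 kcal/mol, is lower than that for the chloro member, 15.0 kcal/mol.

And the C8-C2 distance at the transition state, how does it stand beside the barrier?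

In this pair the lower barrier in electronic energy above the separated molecules at ωB97M-V/def2-TZVP//B3LYP-D3(BJ)/def2-SVP in the gas phase goes with the longer C8-C2 distance at the transition state.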